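Start with the drawing: `O=C1CC/[N+:8](=[CH:5]/c2ccc(F)cc2)[N-:3]1.C[CH:6]=[O:2]>>C[C@@H:6]1[C@H:5](c2ccc(F)cc2)[N:8]2CCC(=O)[N:3]2[O:2]1`. On the left partner, N8 carries a positive formal charge and a double bond to C5, and its neighbour N3 carries the negative formal charge. C5 bears a hydrogen and a para-fluorophenyl group. N3 is bonded to a ring carbonyl carbon, and N8 to a methylene group. That partner is built on a five-membered ring of two nitrogens, a carbonyl carbon and two methylene groups. On the right partner, C6 carries a methyl group and a hydrogen and is double-bonded to O2. Two bonds form, C5-C6 and N3-O2. C5-N8 drops to a single bond, and C6-O2 drops to a single bond.

The step drawn here, read from left to right, is a 1,3-dipolar cycloaddition of an azomethine imine to a carbonyl group. This way round is one of two ways in which these two partners could add; calculation alone does not settle which way such partners take in an experiment.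

The transition state on this path is the exo one. How high is its barrier? What happens to that number when the kind of energy changes? And from which starting point is it counted?

First the convention: energies are given in electronic energy at ωB97M-V/def2-TZVP//B3LYP-D3(BJ)/def2-SVP in the gas phase and a barrier is counted from the separated molecules, unless something else is named. Counted this way, the step has a 26.3 kcal/mol barrier at ωB97M-V/def2-TZVP//B3LYP-D3(BJ)/def2-SVP in the gas phase, in electronic energy, above the separated molecules.

Now through the kinds of energy. Zero-point energy is the vibrational energy that a molecule keeps even in its lowest vibrational state. With it in the count, the step has a 28.6 kcal/mol barrier at ωB97M-V/def2-TZVP//B3LYP-D3(BJ)/def2-SVP in the gas phase, in electronic energy with zero-point energy, above the separated molecules. Enthalpy brings a 27.5 kcal/mol barrier at ωB97M-V/def2-TZVP//B3LYP-D3(BJ)/def2-SVP in the gas phase, in enthalpy, above the separated molecules. The free energy comes next, and the calculation has a 42.1 kcal/mol barrier at ωB97M-V/def2-TZVP//B3LYP-D3(BJ)/def2-SVP in the gas phase, in free energy (harmonic, 1 atm), above the separated molecules. Treating the low modes after Grimme gives a 42.3 kcal/mol barrier at ωB97M-V/def2-TZVP//B3LYP-D3(BJ)/def2-SVP in the gas phase, in free energy (low modes after Grimme, 1 atm), above the separated molecules. The standard state is the last thing to change, and here the step has a 40.4 kcal/mol barrier at ωB97M-V/def2-TZVP//B3LYP-D3(BJ)/def2-SVP in the gas phase, in free energy (low modes after Grimme, 1 M), above the separated molecules. The harmonic treatment at that standard state gives a 40.2 kcal/mol barrier at ωB97M-V/def2-TZVP//B3LYP-D3(BJ)/def2-SVP in the gas phase, in free energy (harmonic, 1 M), above the separated molecules.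

Now the starting point. The partners also form a complex, the minimum at the reactant end of the path, and the count can begin there. Counted from the complex of the two partners the barrier in electronic energy at B3LYP-D3(BJ)/def2-SVP in the gas phase is 11.2 kcal/mol higher than counted from the separated molecules. One caution: in a basis of this size each partner borrows the other's basis functions once the two are close, which lowers the complex and the transition state by a few kcal/mol against the separated molecules (basis-set superposition).

How high is the barrier seen from that complex? In electronic energy the step has a 35.6 kcal/mol barrier at ωB97M-V/def2-TZVP//B3LYP-D3(BJ)/def2-SVP in the gas phase, in electronic energy, above the complex of the two partners. The free-energy count with Grimme's low modes comes to a 39.0 kcal/mol barrier at ωB97M-V/def2-TZVP//B3LYP-D3(BJ)/def2-SVP in the gas phase, in free energy (low modes after Grimme, 1 M), above the complex of the two partners.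

Where does the step lead? The path ends with a 21.4 kcal/mol reaction energy at ωB97M-V/def2-TZVP//B3LYP-D3(BJ)/def2-SVP in the gas phase, in electronic energy, between the minima at the two ends of the path. The same two minima have a 30.6 kcal/mol reaction energy at B3LYP-D3(BJ)/def2-SVP in the gas phase, in electronic energy, between the minima at the two ends of the path.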